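I look at the groups on the reacting atoms and nothing else yet. In `CC(=O)/[CH:1]=[N+:8](/C)[O-:5]`, C1 carries an acetyl group and is double-bonded to N8. N8 carries a methyl group and O5, with a formal positive charge on N8 and a formal negative charge on O5. In `CNC(=O)[CH:9]=[CH2:6]`, C9 carries the methylcarbamoyl group, and C6 is a methylene end. I write the whole step down: `CC(=O)/[CH:1]=[N+:8](/C)[O-:5].CNC(=O)[CH:9]=[CH2:6]>>CNC(=O)[C@@H:9]1[O:5][N:8](C)[C@H:1](C(C)=O)[CH2:6]1`. Two bonds form: C1-C6 and O5-C9. C1-N8 drops to a single bond, and C6-C9 drops to a single bond. The product has a five-membered ring of O5, N8, C1, C6 and C9.

As drawn, from left to right, this step is a 1,3-dipolar cycloaddition of a nitrone to an alkene.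

How hard should this be? The forecaster reasoned that the acetyl group on C1 would draw electron density from the dipole. It reasoned that the amide group on C9 would draw density from the alkene. Neither partner would then be a clearly good donor, and that mismatch should push the barrier up. Both groups might still ease the partial charge in the transition state. For the energy of the whole step, the forecaster reasoned that trading two pi bonds for two sigma bonds should release a lot of energy. It expected the loss of the charge separation to add to that. The lost conjugation and the new ring should take some of it back.

Now I need energies, so I fix the convention: unless the sentence names something else, read every energy as electronic energy at ωB97M-V/def2-TZVP on geometries from B3LYP-D3(BJ)/def2-SVP in the gas phase and every barrier as measured from the separated molecules. The calculation gives a barrier that comes to 8.8 kcal/mol above the separated molecules, in electronic energy at ωB97M-V/def2-TZVP//B3LYP-D3(BJ)/def2-SVP in the gas phase. On that height, the blind forecast of 13.5 kcal/mol for the barrier in electronic energy above the separated molecules at ωB97M-V/def2-TZVP//B3LYP-D3(BJ)/def2-SVP in the gas phase turned out 4.7 kcal/mol too high.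

I move the zero next. The two partners also form a complex, and that minimum is a starting point of its own. Taken from there, I have a barrier that comes to 15.7 kcal/mol above the complex of the two partners, in electronic energy at ωB97M-V/def2-TZVP//B3LYP-D3(BJ)/def2-SVP in the gas phase.

I want the gap between the two zeros on the geometry's own footing. Counted from the complex of the two partners the barrier in electronic energy at B3LYP-D3(BJ)/def2-SVP in the gas phase is 9.1 kcal/mol higher than counted from the separated molecules. Keep basis-set superposition in mind: with a double-zeta basis, partners that sit close use each other's basis functions, so the complex and the saddle point both come out a few kcal/mol too low relative to the separated molecules.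

Now I keep the structures and change the method. The barrier in electronic energy above the separated molecules in the gas phase, always with the saddle point and the minima on both sides as optimised at B3LYP-D3(BJ)/def2-SVP, comes to 3.6 kcal/mol at B3LYP-D3(BJ)/def2-SVP, 9.2 kcal/mol at B3LYP-D3(BJ)/def2-TZVP, 10.2 kcal/mol at M06-2X/def2-TZVP and 8.8 kcal/mol at ωB97M-V/def2-TZVP. I take the shifts one at a time. Set against B3LYP-D3(BJ)/def2-SVP, B3LYP-D3(BJ)/def2-TZVP//B3LYP-D3(BJ)/def2-SVP raises the barrier, counted from the separated molecules, by 5.6 kcal/mol; both barriers are in electronic energy in the gas phase. Set against B3LYP-D3(BJ)/def2-SVP, M06-2X/def2-TZVP//B3LYP-D3(BJ)/def2-SVP raises the barrier, counted from the separated molecules, by 6.6 kcal/mol; both barriers are in electronic energy in the gas phase.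

Last, I ask where the step leads. The path ends with a -26.9 kcal/mol reaction energy between the minima at the two ends of the path, in electronic energy at ωB97M-V/def2-TZVP//B3LYP-D3(BJ)/def2-SVP in the gas phase. I also note a -19.4 kcal/mol reaction energy between the minima at the two ends of the path, in electronic energy at B3LYP-D3(BJ)/def2-SVP in the gas phase. The two sides give a -35.7 kcal/mol reaction energy between the separate, relaxed molecules of the two sides, in electronic energy at ωB97M-V/def2-TZVP//B3LYP-D3(BJ)/def2-SVP in the gas phase. The blind forecast of -30.0 kcal/mol for the reaction energy in electronic energy between the separate, relaxed molecules of the two sides at ωB97M-V/def2-TZVP//B3LYP-D3(BJ)/def2-SVP in the gas phase turned out 5.7 kcal/mol too high.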